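`COC(=O)[C:5](=[CH2:2])[CH2:9][N+:4](C)(C)[O-:7]`

Start with what sits around the reacting atoms. C5 carries the methyl ester group and is joined by a double bond to C2, a methylene end. C5 also holds C9, a methylene group bonded to N4. You see two methyl groups on N4, which bears a formal positive charge, and O7 on N4, which bears a formal negative charge. Here is the step as drawn: `COC(=O)[C:5](=[CH2:2])[CH2:9][N+:4](C)(C)[O-:7]>>COC(=O)[C:5]([CH2:2][O:7][N:4](C)C)=[CH2:9]`. The step drawn here, read from left to right, is a [2,3]-Meisenheimer rearrangement of an allylic amine oxide.

What has to change? C2-O7 forms and C9-N4 breaks, C5-C9 rises to a double bond and C2-C5 drops to a single bond.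

What might you expect from the structures alone? The forecaster reasoned that the ester group would make C2 more receptive to O7. It expected that effect to lower the barrier. It reasoned that bond breaking and bond forming would stay well synchronised. The forecaster thought the reaction energy would be negative. It argued that the neutral product would be free of the charge separation on N4 and O7. It judged that a carbon-oxygen bond would be a favourable exchange for a carbon-nitrogen bond.

So how high is the climb? Here the level is ωB97M-V/def2-TZVP//B3LYP-D3(BJ)/def2-SVP in the gas phase, energies are told in electronic energy and a barrier is measured from the reactant at its lowest located minimum, save where something else is named. The calculation gives a 16.7 kcal/mol barrier above the reactant at its lowest located minimum, in electronic energy at ωB97M-V/def2-TZVP//B3LYP-D3(BJ)/def2-SVP in the gas phase. The blind forecast of 19.0 kcal/mol for the barrier in electronic energy above the reactant at its lowest located minimum at ωB97M-V/def2-TZVP//B3LYP-D3(BJ)/def2-SVP in the gas phase proved 2.3 kcal/mol too high.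

Now change the kind of energy. Zero-point energy is the vibrational energy that a molecule keeps even at absolute zero. Include it and you get a 15.4 kcal/mol barrier above the reactant at its lowest located minimum, in electronic energy with zero-point energy at ωB97M-V/def2-TZVP//B3LYP-D3(BJ)/def2-SVP in the gas phase. Enthalpy brings a 15.3 kcal/mol barrier above the reactant at its lowest located minimum, in enthalpy at ωB97M-V/def2-TZVP//B3LYP-D3(BJ)/def2-SVP in the gas phase. Go on to free energy and you reach a 15.6 kcal/mol barrier above the reactant at its lowest located minimum, in free energy (harmonic, 1 atm) at ωB97M-V/def2-TZVP//B3LYP-D3(BJ)/def2-SVP in the gas phase. What of the low modes? Treated after Grimme, they leave you with a 15.4 kcal/mol barrier above the reactant at its lowest located minimum, in free energy (low modes after Grimme, 1 atm) at ωB97M-V/def2-TZVP//B3LYP-D3(BJ)/def2-SVP in the gas phase. Switch the standard state and the harmonic treatment gives a 15.6 kcal/mol barrier above the reactant at its lowest located minimum, in free energy (harmonic, 1 M) at ωB97M-V/def2-TZVP//B3LYP-D3(BJ)/def2-SVP in the gas phase. The Grimme treatment then gives a 15.4 kcal/mol barrier above the reactant at its lowest located minimum, in free energy (low modes after Grimme, 1 M) at ωB97M-V/def2-TZVP//B3LYP-D3(BJ)/def2-SVP in the gas phase.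

What do other levels give? On the geometries optimised at B3LYP-D3(BJ)/def2-SVP, the saddle point's and those of the minima on both sides, the barrier in electronic energy above the reactant at its lowest located minimum in the gas phase comes to 9.6 kcal/mol at B3LYP-D3(BJ)/def2-SVP, 10.2 kcal/mol at B3LYP-D3(BJ)/6-31G(d), 18.3 kcal/mol at M06-2X/def2-TZVP, 16.5 kcal/mol at ωB97X-D/def2-TZVP and 16.7 kcal/mol at ωB97M-V/def2-TZVP. And what does each one do to the geometry's own value? Set against B3LYP-D3(BJ)/def2-SVP, B3LYP-D3(BJ)/6-31G(d)//B3LYP-D3(BJ)/def2-SVP moves the barrier, counted from the reactant at its lowest located minimum, by 0.6 kcal/mol: the two values count as about the same; both barriers are in electronic energy in the gas phase. Next, set against B3LYP-D3(BJ)/def2-SVP, M06-2X/def2-TZVP//B3LYP-D3(BJ)/def2-SVP raises the barrier, counted from the reactant at its lowest located minimum, by 8.7 kcal/mol; both barriers are in electronic energy in the gas phase. Then, set against B3LYP-D3(BJ)/def2-SVP, ωB97X-D/def2-TZVP//B3LYP-D3(BJ)/def2-SVP raises the barrier, counted from the reactant at its lowest located minimum, by 6.9 kcal/mol; both barriers are in electronic energy in the gas phase.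

Where does the step lead? The step has a reaction energy of -10.8 kcal/mol between the minima at the two ends of the path, in electronic energy at ωB97M-V/def2-TZVP//B3LYP-D3(BJ)/def2-SVP in the gas phase. It has a reaction energy of -10.8 kcal/mol between the reactant and the product, each at its lowest located minimum, in electronic energy at ωB97M-V/def2-TZVP//B3LYP-D3(BJ)/def2-SVP in the gas phase. It also shows a reaction energy of -13.7 kcal/mol between the minima at the two ends of the path, in electronic energy at B3LYP-D3(BJ)/def2-SVP in the gas phase. The blind forecast of -22.0 kcal/mol for the reaction energy in electronic energy between the reactant and the product, each at its lowest located minimum at ωB97M-V/def2-TZVP//B3LYP-D3(BJ)/def2-SVP in the gas phase proved 11.2 kcal/mol too low.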